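Acyl shift pair, notes for later. Start with the drawings: the methyl member is `C[C:4](=[O:1])[N:6](C)[C:5](C)=O` and the hydroxy member is `C[C:5](=O)[N:6](C)[C:4](=[O:1])O`. In both, N6 carries a methyl group and two acyl carbons, C4 and C5. C5 bears a methyl group and its own carbonyl oxygen, and C4 bears the carbonyl oxygen O1. Labelled, the two steps are `C[C:4](=[O:1])[N:6](C)[C:5](C)=O>>C/[C:4]([O:1][C:5](C)=O)=[N:6]\C` and `C[C:5](=O)[N:6](C)[C:4](O)=[O:1]>>C[C:5](=O)[O:1]/[C:4](O)=[N:6]/C`. C5-O1 forms and N6-C5 breaks, so the acetyl group moves from nitrogen to oxygen. N6-C4 rises to a double bond and C4-O1 drops to a single bond. The reacting atoms O1, C4, N6 and C5 make a ring of four atoms at the transition state.

The one change: the group on C4 is methyl in one member and hydroxy in the other. It sits directly on an atom of that ring, one that keeps all its neighbours while its bonds to O1 and N6 change order.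

Before any numbers: the forecaster reasoned that C4 would take on partial positive character at the transition state. It reasoned that a hydroxy group would donate a lone pair into that centre and spread the charge over a second oxygen. The forecaster thought the hydroxy group would make O1 a better nucleophile as well. A methyl group should offer only weak help. The forecaster concluded that the hydroxy member would have the lower barrier by a moderate margin.

The level is ωB97M-V/def2-TZVP//B3LYP-D3(BJ)/def2-SVP in the gas phase and the energies are given in electronic energy, unless something else is named; a barrier is counted from the minimum at the reactant end of the path. On the order of the two members, the blind forecast that the hydroxy member would have the lower barrier does not hold: the barrier in electronic energy above the minimum at the reactant end of the path at ωB97M-V/def2-TZVP//B3LYP-D3(BJ)/def2-SVP in the gas phase for the methyl member, 36.3 kcal/mol, is lower than that for the hydroxy member, 43.8 kcal/mol. The blind forecast of 3.0 kcal/mol for the gap by which the hydroxy member would lie below the other, both barriers taken in electronic energy above the minimum at the reactant end of the path at ωB97M-V/def2-TZVP//B3LYP-D3(BJ)/def2-SVP in the gas phase, came out 10.5 kcal/mol too large. With hydroxy in place of methyl on C4, the barrier in electronic energy above the minimum at the reactant end of the path at ωB97M-V/def2-TZVP//B3LYP-D3(BJ)/def2-SVP in the gas phase of the hydroxy member lies 7.5 kcal/mol above that of the methyl member.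

Now the transition states, bond by bond. Bond orders are Wiberg bond orders in the IAO basis, at B3LYP-D3(BJ)/def2-SVP. The varied group stands on the carbon that holds O1. The next bond to ask about is C5-O1. How far has it come? The share of its change in bond order that C5-O1 has made at the transition state of the methyl member, 49%, and that at the transition state of the hydroxy member, 48%, are about the same. Then the breaking bond, between N6 and C5: the share of its change in bond order that N6-C5 has made at the transition state of the methyl member, 60%, and the share of its change in bond order that C5-N6 has made at the transition state of the hydroxy member, 65%, are about the same. For the pair of them, the mean share of their change in bond order that the two forming and breaking bonds have made at the transition state of the methyl member, 55%, and that at the transition state of the hydroxy member, 57%, are about the same. How evenly do the two change? The synchronicity at the transition state of the methyl member, 0.90, and that at the transition state of the hydroxy member, 0.85, are about the same. As for the place on the path, the transition state is central in both members. Last, where the step ends: the reaction energy in electronic energy between the minima at the two ends of the path at ωB97M-V/def2-TZVP//B3LYP-D3(BJ)/def2-SVP in the gas phase for the methyl member, 18.7 kcal/mol, is lower than that for the hydroxy member, 27.3 kcal/mol.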